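`C[C:9]#[N+:5][N-:4][C:8](c1cc(F)cc(F)c1)=[O:2]`

C9-O2 is the bond I have to make. It is the one bond drawn as forming, and the drawing marks none as breaking. Here is the reaction: `C[C:9]#[N+:5][N-:4][C:8](c1cc(F)cc(F)c1)=[O:2]>>C[c:9]1[n:5][n:4][c:8](-c2cc(F)cc(F)c2)[o:2]1`. The step drawn here, read from left to right, is a ring closure of an N-acyl nitrile imine to a 1,3,4-oxadiazole.

I read the left side atom by atom. C9 carries the methyl group and is joined to N5 by a triple bond. N5 has the positive formal charge. N4 has the negative formal charge and is joined to C8. C8 is the carbonyl carbon, and it also carries the difluorophenyl ring. O2 sits on C8 by a double bond. So the chain runs C9, N5, N4, C8, O2, and its two ends are the atoms that have to meet.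

Now the right side. The product holds a five-membered ring. Its members are C9, N5, N4, C8 and O2. The methyl group stays on C9. The difluorophenyl ring stays on C8. The formal charges are gone. I keep my eye on C9-N5, N4-C8 and C8-O2 as well. C9-N5 is drawn triple on the left. N4-C8 is drawn single on the left. C8-O2 is drawn double on the left. On the right each of them stands in the ring.

That settles the drawing. I fix my terms now. Barriers are counted from the minimum at the reactant end of the path; unless something else is named they are given in electronic energy, in the gas phase, at B3LYP-D3(BJ)/def2-SVP. The bond orders are of Wiberg's kind, in the IAO basis and the charges are IAO charges. I follow the step from the reactant end. The path has a single stage.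

Where does the transition state lie? The transition state comes at 26% of the stretch of the path in which the bonds change. Now I look at C9 and O2. At 26% of the stretch of the path in which the bonds change the electronic energy at B3LYP-D3(BJ)/def2-SVP in the gas phase is 7.2 kcal/mol above the minimum at the reactant end of the path, with C9-O2 at 2.30 Å (bond order 0.21). How high is the climb from the reactant end? The calculation gives a barrier in electronic energy above the minimum at the reactant end of the path at B3LYP-D3(BJ)/def2-SVP in the gas phase that comes to 7.2 kcal/mol. Right beside it stands a barrier in electronic energy above the minimum at the reactant end of the path at ωB97M-V/def2-TZVP//B3LYP-D3(BJ)/def2-SVP in the gas phase that comes to 5.2 kcal/mol. How far has the bond change come at the transition state? Judged by how far the bond change has come at the transition state, 16% (under 40% early, over 60% late), the transition state is early; the per cent of the stretch says where it lies on the way, which is another measure. Where on the stretch has C9-O2 come halfway? C9-O2 is half changed at 61% of the stretch of the path in which the bonds change. I go on along the path and stay with C9 and O2. At 72% of the stretch of the path in which the bonds change the electronic energy at B3LYP-D3(BJ)/def2-SVP in the gas phase is 4.4 kcal/mol below the minimum at the reactant end of the path, with C9-O2 at 1.77 Å (bond order 0.71). At 72% of that stretch the path is not yet at its end: the energy there lies 26.6 kcal/mol above the minimum at the product end of the path. The calculation arrives at a -31.0 kcal/mol reaction energy in electronic energy between the minima at the two ends of the path at B3LYP-D3(BJ)/def2-SVP in the gas phase. On the same geometries the more reliable ωB97M-V/def2-TZVP gives this step a reaction energy of -39.1 kcal/mol.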